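`C[CH:7]=[CH2:3].N[CH:1](N)[CH3:9]`

Two amino groups on C1 and a methyl group on C7: that is what sits on the reacting atoms in `C[CH:7]=[CH2:3].N[CH:1](N)[CH3:9]>>N[C:1](N)=[CH2:9].C[CH2:7][CH3:3]`. By its class are meant the steps of two public data sets, computed anew, that share its pattern of bonds formed, broken and changed in order between the same elements.

One molecule is propene, `[CH2:3]=[CH:7]C`. Its double bond joins C7 and C3. C7 is the inner alkene carbon and carries the methyl group and one hydrogen, while C3 is the methylene end, with two hydrogens and nothing else beyond C7. The partner, `[CH3:9][CH:1](N)N`, is ethane with both amino groups on the same carbon. That carbon is C1, which also bears the hydrogen H1 and is joined to C9. C9 is a methyl carbon, and H9 is one of its three hydrogens. Both molecules are neutral and open-chain, and neither has a ring as drawn.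

The hydrogens are what travel here, both from the diamino molecule to propene. H1-C1 breaks and C7-H1 forms: H1 passes from C1 to C7. H9-C9 breaks and C3-H9 forms: H9 passes from C9 to C3. So two bonds form and two break, all four of them bonds to hydrogen. In the same step C1-C9 rises to a double bond and C7-C3 drops to a single bond. No bond to nitrogen changes, and the methyl group on C7 keeps all its bonds. At the saddle point the reacting atoms C1, H1, C7, C3, H9 and C9 form a ring of six atoms. What comes out is `[CH2:9]=[C:1](N)N`, with both amino groups on the double-bonded C1 and a methylene end at C9, and propane, `CCC`, with no double bond left.

Geometries from B3LYP-D3(BJ)/def2-SVP; on them electronic energies in the gas phase, barriers from the separated molecules. Between B3LYP/def2-SVP and B3LYP-D3(BJ)/def2-SVP this step's barrier moves by -5.8 kcal/mol: from 47.4 kcal/mol to 41.6 kcal/mol. Of its class 71 steps are computed alike: for them that move has a median of -5.7 kcal/mol, and eight of ten lie between -6.9 kcal/mol and -4.7 kcal/mol: this step lies inside that span. In eight of ten or more of these steps the class's median, added to the barrier at B3LYP/def2-SVP, gave the barrier at B3LYP-D3(BJ)/def2-SVP to within 1.2 kcal/mol: on a next step of the class computed alike allow for that much. On this step itself 47.4 kcal/mol with the median added gives 41.7 kcal/mol, 0.1 kcal/mol from the 41.6 kcal/mol at B3LYP-D3(BJ)/def2-SVP: within that allowance; without the median added the miss is 5.8 kcal/mol; this step is itself among the 71 steps counted.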